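`CC(C)[C:5]#[N+:7][O-:8].CO[C:1]#[CH:2]>>CO[c:1]1[c:5](C(C)C)[n:7][o:8][cH:2]1`

`Clc1ccccc1[C:5]#[N+:7][O-:8].CO[C:1]#[CH:2]>>CO[c:1]1[c:5](-c2ccccc2Cl)[n:7][o:8][cH:2]1`

Each of the two reactions drawn here, read from left to right, is a 1,3-dipolar cycloaddition of a nitrile oxide to an alkyne.

What stays the same in both reactions is the alkyne and the set of reacting atoms. The alkyne is methoxyacetylene: C1 carries a methoxy group, C2 carries a hydrogen, and C1-C2 is a triple bond. The isopropyl member and the 2-chlorophenyl member each pair this alkyne with a nitrile oxide, a chain of three atoms, C5, N7 and O8, with a triple bond C5-N7, a formal positive charge on N7 and a formal negative charge on O8. Two bonds form in each reaction: C5-C1 and O8-C2. No bond breaks as drawn; C5-N7 and C1-C2, triple in the reactants, remain as bonds of the product ring.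

The one group that is changed sits on C5, an atom that gains a bond. In the isopropyl member, C5 carries an isopropyl group, joined through its central carbon. In the 2-chlorophenyl member, C5 carries a benzene ring, with a chlorine on the ring carbon next to the one bonded to C5. Each product is an isoxazole, a ring of five atoms running O8, N7, C5, C1, C2, with the methoxy group on C1 and the changed group on C5.

Every barrier below is computed at B3LYP-D3(BJ)/def2-SVP in the gas phase; no structure is optimised anew for the other kind of energy: geometries and harmonic frequencies are those of B3LYP-D3(BJ)/def2-SVP; gaps of 1.0 kcal/mol or less are left uncalled; the two barriers have the same kind of zero: the separated molecules; the zero-point-corrected energy is the electronic energy plus the zero-point energy of the harmonic vibrations.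

In electronic energy the calculation gives 9.8 kcal/mol for the isopropyl member and 11.8 kcal/mol for the 2-chlorophenyl member; the isopropyl member's is the lower by 2.0 kcal/mol.

In the zero-point-corrected energy, the isopropyl member has a barrier of 10.4 kcal/mol and the 2-chlorophenyl member one of 12.3 kcal/mol: the isopropyl member has the lower barrier, by 1.9 kcal/mol.

The barriers move by +0.6 kcal/mol for the isopropyl member and by +0.5 kcal/mol for the 2-chlorophenyl member between electronic energy and the zero-point-corrected energy; with its sign, as the 2-chlorophenyl member's barrier less the isopropyl member's, the gap reads +2.0 kcal/mol and then +1.9 kcal/mol: a move of 0.1 kcal/mol.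

With 101 pairs of 82 reactions of this class counted, a gap moves by 0.2 kcal/mol in the median where a barrier moves by 0.6 kcal/mol (sizes alone), and by 0.4 kcal/mol or less in eight pairs of ten; where the gap is called in electronic energy, in 51 pairs, the order holds in the zero-point-corrected energy in 49, turns in none and is too close to call in 2; this pair is one of those counted.

For a further pair of this class, the gap in the zero-point-corrected energy is usually found within 0.4 kcal/mol of the gap in electronic energy; a single barrier is another matter: its median move, 0.6 kcal/mol, is at least twice the gap's, 0.2 kcal/mol; these numbers leave aside how near the harmonic treatment comes to the truth.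

This pair's gap moves by 0.1 kcal/mol, within the allowance of 0.4 kcal/mol; and the order stands: the lower barrier is the isopropyl member's in electronic energy and in the zero-point-corrected energy.

How often such an estimate holds was counted on some computed cases of the class; for further cases it may hold less often.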